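What could the forecaster see? The drawn structures, the bonds that change, the method and the medium. What not? Any number from the calculation. I start where it started.

I look at the reactant, `C[CH:9]1[C:2](=[O:3])[NH:4]1`. It is a three-membered ring of C9, C2 and N4. C2 carries the oxygen O3 outside the ring. C9 carries a methyl group. N4 carries a hydrogen. The products are `[O+:3]#[C-:2]` and `[H]/[N:4]=[CH:9]\C`. So C2 leaves with O3. For that, C9-C2 breaks and N4-C2 breaks. What stays is C9 joined to N4, and C9-N4 rises to a double bond, while C2-O3 rises to a triple bond.

Now the forecast. The forecaster reasoned that the lone pair on N4 is poorly engaged with the carbonyl group in so small a ring. It mistakenly thought that N4-C2 should therefore be the weakest bond of the molecule, though even in such a ring this bond is short and keeps some double-bond character. The forecaster expected this bond to stretch considerably further than C9-C2 at the saddle point. It reasoned that the lone pair on N4 could then begin to donate toward C9, and that C9-C2 would let go only afterwards. For the height of the climb, the forecaster argued that opening the small ring and making two strong multiple bonds should keep the cost down. It also thought that two sigma bonds would have to be stretched before the new pi bonds pay back. For the look of the saddle point, the forecaster pictured a ring geometry midway between the closed reactant and the separated fragments.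

I go to the geometry. I take the ring bonds one at a time. The optimised starting structure has C9-C2 measuring 1.48 Å at the reactant end of the path. At the saddle point I find C9-C2 measuring 1.51 Å at the transition state. On this length, the forecast of 1.85 Å for C9-C2 was 0.34 Å too long.

Next the other ring bond. The starting point is N4-C2 measuring 1.35 Å at the reactant end of the path. The saddle point has N4-C2 measuring 2.05 Å at the transition state. The forecast of 2.10 Å for N4-C2 was 0.05 Å too long, which counts as a hit.

Lengths are one view. I want the bonding itself. A convention is needed: charges are IAO charges and bond orders are Wiberg bond orders in the IAO basis, at B3LYP-D3(BJ)/def2-SVP. In the computed structure, the bond order of N4-C2 at the transition state, 0.54, is smaller than that of C9-C2, 0.94. How far has each bond come? C9-C2 stands at -2% of its change in bond order at the transition state. N4-C2 stands at 53% of its change in bond order. I also want the mean: on average the two breaking bonds stand at 25% of their change in bond order. Where that puts the saddle point along the path: the blind forecast that the transition state would be central does not hold: this is an early transition state.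

The charge on nitrogen goes along with this. N4 starts with a charge of -0.40 e on N4 at the reactant end of the path. It then carries a charge of -0.58 e on N4 at the transition state.

The energy is what remains. I fix the convention before I read anything: unless something else is named, an energy here is an electronic energy at M06-2X/def2-TZVP on geometries from B3LYP-D3(BJ)/def2-SVP in the gas phase, and a barrier is counted from the minimum at the reactant end of the path. Between the two ends the calculation finds a reaction energy in electronic energy between the minima at the two ends of the path at M06-2X/def2-TZVP//B3LYP-D3(BJ)/def2-SVP in the gas phase that comes to -11.2 kcal/mol. The climb to the saddle point comes out as a barrier of 38.7 kcal/mol in electronic energy above the minimum at the reactant end of the path at M06-2X/def2-TZVP//B3LYP-D3(BJ)/def2-SVP in the gas phase. For the height, the blind forecast of 30.0 kcal/mol for the barrier in electronic energy above the minimum at the reactant end of the path at M06-2X/def2-TZVP//B3LYP-D3(BJ)/def2-SVP in the gas phase was 8.7 kcal/mol too low.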